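`COc1cccc([C:7]#[N+:5][N-:4][C:6](OC)=[O:3])c1`

How close must O3 come to C7 before the ring-closing step reaches its top? The step as drawn is `COc1cccc([C:7]#[N+:5][N-:4][C:6](OC)=[O:3])c1>>COc1cccc(-[c:7]2[o:3][c:6](OC)[n:4][n:5]2)c1`. As drawn, from left to right, this step is a ring closure of an N-acyl nitrile imine to a 1,3,4-oxadiazole. The ring closes through the carbonyl oxygen of the alkoxycarbonyl group on nitrogen, not through that group's alkoxy oxygen.

Start with the structures. In the reactant, C7 carries the methoxyphenyl ring and is triple-bonded to N5, which has a formal positive charge. N5 is joined to N4, which has a formal negative charge, and N4 is joined to C6. C6 holds a methoxy group and O3 as its doubly bonded oxygen. The product has a five-membered ring that keeps the methoxyphenyl ring and the methoxy group as substituents. The bond that forms is C7-O3, and it closes the ring. In the same step C6-O3 drops to a single bond, C7-N5 drops to a double bond and N4-C6 rises to a double bond. What has to be known, then? How far has C7-O3 come at the top, how do the neighbouring bonds stand there, and does the path stop anywhere on the way?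

For the bonding numbers, charges are IAO charges and bond orders are Wiberg bond orders in the IAO basis, at B3LYP-D3(BJ)/def2-SVP. What do the two atoms that must meet carry at the outset? The calculation places a charge of 0.11 e on C7 at the reactant end of the path beside a charge of -0.50 e on O3. And at the top? Next come a charge of 0.22 e on C7 at the transition state and a charge of -0.48 e on O3.

Now the distance. The optimised saddle point has C7-O3 measuring 2.22 Å, set against C7-O3 measuring 1.38 Å at the product end of the path. How much bond is that? The new link carries a bond order of 0.23 for C7-O3 at the transition state. C7-O3 has made 20% of its change in bond order. And the neighbouring bonds? The same structure holds a bond order of 1.54 for C6-O3, a bond order of 1.20 for N4-C6 and a bond order of 2.18 for C7-N5.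

Where does that place the saddle point between the two ends? This is an early transition state. Does an intermediate lie on the way? The path has a single stage.

Energies come next: what follows is enthalpy at B3LYP-D3(BJ)/def2-TZVP on geometries from B3LYP-D3(BJ)/def2-SVP in the gas phase wherever nothing else is named, with each barrier counted from the reactant at its lowest located minimum. How high is the climb, and does the answer hang on the method? Keeping the structures of the saddle point and of the minima on both sides as B3LYP-D3(BJ)/def2-SVP gave them, the barrier in enthalpy above the reactant at its lowest located minimum in the gas phase is 9.9 kcal/mol at B3LYP-D3(BJ)/def2-SVP, 9.7 kcal/mol at B3LYP/6-31G(d), 11.5 kcal/mol at M06-2X/6-311+G(d,p), 10.1 kcal/mol at PBE0-D3(BJ)/def2-TZVP and 10.1 kcal/mol at B3LYP-D3(BJ)/def2-TZVP. What does a surrounding medium do to that height? In the calculation, going from the gas phase to the SMD (solvation model based on density) continuum model of acetonitrile at B3LYP-D3(BJ)/def2-SVP, in electronic energy, raises the barrier, counted from the reactant at its lowest located minimum, by 2.0 kcal/mol. And where does the step end? The calculation arrives at a reaction energy in enthalpy between the separate, relaxed molecules of the two sides at B3LYP-D3(BJ)/def2-TZVP//B3LYP-D3(BJ)/def2-SVP in the gas phase that comes to -19.9 kcal/mol. For steps of this kind the more reliable ωB97M-V/def2-TZVP puts the reaction energy about 10 kcal/mol lower than B3LYP-D3(BJ)/def2-TZVP does, which would make it about -30 kcal/mol in enthalpy for this step.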